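In `C[CH:4](C)[C:2](=O)/[C:9](N)=[CH:5]/N>>C[CH:4](C)[CH:5](N)[C:9](N)=[C:2]=O`, C4-C5 forms. C4-C2 breaks in the same step. A class here gathers steps in which the same bonds change; in this step a carbon-carbon bond forms, a carbon-carbon bond breaks, a carbon-carbon single bond becomes a double bond and a carbon-carbon double bond becomes a single bond; its fellow members are steps that start from one molecule, from two public data sets, recomputed here. The sorting looks at the changing bonds and at which of them share an atom, at nothing beyond in the molecule; the members hold up to 10 non-hydrogen atoms.

The starting molecule is a ketone. Its carbonyl carbon C2 carries the oxygen and two carbon neighbours, C4 and C9. C4 is the carbon of an isopropyl group that bears two methyl groups and one hydrogen. C9 is one end of a carbon-carbon double bond, and it bears an amino group. C5, the other end of that double bond, bears a second amino group and one hydrogen. As drawn, the four reacting atoms form an open chain, C4, C2, C9, C5, with C4 and C5 at its two ends and no bond between them. In the same step, C2-C9 rises to a double bond and C9-C5 drops to a single bond. At the saddle point, C4, C2, C9 and C5 form a ring of four atoms. What is new in the product is a ketene unit: C2 bears just the oxygen and C9, with a double bond to each, and C5 is a saturated carbon bearing C4, C9, an amino group and a hydrogen.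

The two barriers are taken from the minimum at the reactant end of the path; one level serves throughout, B3LYP-D3(BJ)/def2-SVP, for geometries and harmonic frequencies too; free energies are for an ideal gas at 1 atm, 298.15 K; in this class one molecule passes through the saddle point. A Gibbs free energy of activation adds to the electronic barrier the changes in zero-point energy, thermal enthalpy and, times minus the temperature, entropy. In free energy the barrier of this step reads 74.7 kcal/mol, in electronic energy 76.9 kcal/mol: they differ by the correction, -2.2 kcal/mol. 812 of this class's steps give a median correction of -2.1 kcal/mol; their middle four fifths span -3.8 kcal/mol to -0.1 kcal/mol; the step told here lies inside that range. Taking 2.1 kcal/mol off the electronic barrier of each of these steps gave the one in free energy to within 2.0 kcal/mol in at least four cases in five: the margin to keep. For this step the median correction gives 74.8 kcal/mol, the computed barrier 74.7 kcal/mol: a gap of 0.1 kcal/mol, inside the margin.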